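The groups at the reacting atoms can be read straight off the drawing: `CCC(=O)c1cc[c:8]([O:6][C:2](OC)=[S:7])cc1>>CCC(=O)c1cc[c:8]([S:7][C:2](OC)=[O:6])cc1`. The step drawn here, read from left to right, is a 1,3 shift of an aryl group from oxygen to sulfur in O-aryl thiono compounds. On the left, the molecule is a benzene ring with two groups para to each other. One is a propanoyl group, an ethyl ketone joined to the ring through its carbonyl carbon. The other stands on C8 and begins with O6, a singly bonded oxygen that links the ring to C2. C2 is a thiocarbonyl carbon: it holds S7 by a double bond, O6 by a single bond, and a methoxy group by a single bond through the methoxy oxygen. C8 is a ring carbon, and both of its ring neighbours carry a hydrogen. S7 is a terminal atom with C2 as its one partner, and it lies two bonds from O6 by way of C2. On the right, the molecule is an isomer with sulfur on the ring. S7 links C8 to C2, and C2 is now a carbonyl carbon with O6 as its carbonyl oxygen. The new bond to the ring is C8-S7, which forms, and C8-O6 breaks. Within the carbon-centred group, O6-C2 rises to a double bond and C2-S7 drops to a single bond. A reaction energy is the difference between the reactant and the product, each at its lowest located minimum; one set of geometries, optimised at B3LYP-D3(BJ)/def2-SVP, serves both levels; the energies are electronic, in the gas phase. At B3LYP-D3(BJ)/def2-SVP this step's reaction energy is -14.3 kcal/mol; at B3LYP-D3(BJ)/def2-TZVP it is -16.5 kcal/mol, a shift of -2.2 kcal/mol. In this class, with 253 steps counted, shifts run from -2.9 kcal/mol to -2.2 kcal/mol in eight cases of ten, with a median of -2.4 kcal/mol; this step is among those counted and lies at the upper end of that span. On a further step of the class, the estimate of the reaction energy at B3LYP-D3(BJ)/def2-TZVP is the value at B3LYP-D3(BJ)/def2-SVP less 2.4 kcal/mol, usually to within 0.5 kcal/mol, as far as that span reaches from the median; that margin is on the change of level alone. Worked on this step, -14.3 kcal/mol less 2.4 kcal/mol makes -16.7 kcal/mol, against -16.5 kcal/mol at B3LYP-D3(BJ)/def2-TZVP; the two values lie 0.2 kcal/mol apart, inside the margin; the rule aside, 2.2 kcal/mol separates the value at B3LYP-D3(BJ)/def2-SVP from the value at B3LYP-D3(BJ)/def2-TZVP.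

How often such an estimate holds was counted on some computed cases of the class; for further cases it may hold less often.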